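The bonds to be made and broken stand in `CC[S@:1]([CH2:9][CH3:8])=[N:3]C(=O)CC#N>>[CH2:8]=[CH2:9].CC[S:1][NH:3]C(=O)CC#N`: H8-N3 forms, and H8-C8 and C9-S1 break.

As drawn, from left to right, this step is a syn elimination of a sulfilimine over five centres, the nitrogen taking the beta hydrogen, giving an alkene and a sulfenamide.

What is the reactant? It is the sulfilimine `CC[S:1]([CH2:9][CH3:8])=[N:3]C(=O)CC#N`. Its sulfur, S1, carries two ethyl groups, and a double bond joins it to N3. One of these ethyl groups is the reacting one: C9 is its methylene carbon, bonded to S1, and C8 is its methyl carbon, which holds H8.

What sits on the nitrogen? N3 bears an acyl group, in which a carbonyl carbon is followed by a methylene carbon and then the cyano group. N3 has no hydrogen in the reactant.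

What becomes of the two carbons? H8 passes from C8 to N3, and C9 leaves S1. C8-C9 rises to a double bond, and the alkene is ethene, `C=C`.

What remains at the sulfur? The sulfenamide `CC[S:1][NH:3]C(=O)CC#N` is the other product. In it a single bond joins S1 to N3, and N3 carries the former H8 beside the acyl group.

A solvent model enters by single points alone, on the geometries optimised in the gas phase; each barrier stands above the reactant at its lowest located minimum; one level serves throughout, B3LYP-D3(BJ)/def2-SVP, and the energies are electronic. For this step the calculation gives a barrier of 25.9 kcal/mol in the gas phase and of 27.6 kcal/mol in a conductor-like polarizable continuum model of toluene, a shift of +1.7 kcal/mol with the change of medium. Among the steps counted for the class, 75 in all, the median of the shifts is +1.7 kcal/mol, and +0.7 kcal/mol to +2.5 kcal/mol is the span of eight in ten; this step is one of the counted; it lies within that span. As for a further step of this class, the barrier in the gas phase plus 1.7 kcal/mol serves as the estimate of the one in the conductor-like model of toluene, in most cases within 1.0 kcal/mol, the farthest that the span runs from its median; such a margin leaves the continuum model's own error aside; at 1.0 kcal/mol the margin is over half of the median's 1.7 kcal/mol: the rule says which way the barrier shifts rather than how far. For the step at hand, 25.9 kcal/mol plus 1.7 kcal/mol gives 27.6 kcal/mol, the very value computed in the conductor-like model of toluene, to the tenth; the barrier in the gas phase, left as it is, lies 1.7 kcal/mol from the value computed in the conductor-like model of toluene.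

How often such an estimate holds was counted on some computed cases of the class; for further cases it may hold less often.

With the geometries unchanged, a better level, ωB97M-V/def2-TZVP, gives this step a gas-phase barrier of 37.3 kcal/mol.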